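How far does the barrier of this step depend on the calculation behind it, and what do I allow for on the next step of its kind?

Let us start from the drawing and the groups at the reacting atoms: `[N-:3]=[N+:1]=[O:2].CC(=O)OC[CH:9]=[C:4](C)C>>CC(=O)OC[C@@H:9]1[O:2][N:1]=[N:3][C:4]1(C)C`. The step drawn here, read from left to right, is a 1,3-dipolar cycloaddition of nitrous oxide to an alkene.

Nitrous oxide, `[N-:3]=[N+:1]=[O:2]`, is an open chain of three atoms. N3 stands at one end with the formal negative charge, N1 stands in the middle with the formal positive charge, and O2 stands at the other end. N1 has a double bond to each neighbour, and no other group sits on this chain.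

The alkene, `CC(=O)OC[CH:9]=[C:4](C)C`, has its double bond between C9 and C4. C4 bears two methyl groups and no hydrogen. C9 bears one hydrogen and a methylene group, and the carbon of that methylene group is bonded to the single-bonded oxygen of an acetate ester. No atom of the ester group carries a label, and none of its bonds changes.

Now join the ends of the chain to the ends of the double bond, oxygen to C9 and the terminal nitrogen to C4. O2-C9 forms and N3-C4 forms, and these are the two new bonds. C9-C4 drops to a single bond, and O2-N1 drops to a single bond.

What is new in the product, `CC(=O)OC[C@@H:9]1[O:2][N:1]=[N:3][C:4]1(C)C`, is a five-membered ring of O2, N1, N3, C4 and C9, with a double bond between the two nitrogens and no formal charges. C9 now bears oxygen and is drawn with a defined configuration, and C4 bears nitrogen beside its two methyl groups.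

Geometries from B3LYP-D3(BJ)/def2-SVP; on them electronic energies in the gas phase, barriers from the separated molecules. Between B3LYP-D3(BJ)/def2-SVP and ωB97M-V/def2-TZVP this step's barrier moves by +5.6 kcal/mol: from 24.6 kcal/mol to 30.2 kcal/mol. The class's own record, 75 steps computed alike: a median move of +4.9 kcal/mol, eight of ten from +3.8 kcal/mol to +5.8 kcal/mol: this step lies inside that span. Add the class's median to a barrier at B3LYP-D3(BJ)/def2-SVP: in eight of ten or more of these steps the sum lay within 1.1 kcal/mol of the barrier at ωB97M-V/def2-TZVP; on a next step of the class allow for as much. For this step the sum is 29.5 kcal/mol and the barrier at ωB97M-V/def2-TZVP 30.2 kcal/mol: 0.7 kcal/mol apart, within the allowance; with nothing added the two barriers lie 5.6 kcal/mol apart; this step is one of the 75 steps counted.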